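In `c1ccc([N-:9][N+:1]#[CH:5])cc1` a phenyl ring is bonded to N9, N9 is joined to N1, and N1 is joined to C5, a terminal carbon that bears one hydrogen. In `N#CC[CH:7]=[CH2:3]` the double bond runs between C7 and C3. C7 carries the cyanomethyl group, and C3 is a bare methylene end. One molecule thus offers N9, with its phenyl ring, and C5, with its hydrogen, as reacting ends; the other offers the substituted C7 and the unsubstituted C3. Two pairings of these ends are possible, and each joins the molecules through two new bonds.

One pairing is drawn as `c1ccc([N-:9][N+:1]#[CH:5])cc1.N#CC[CH:7]=[CH2:3]>>N#CC[C@H:7]1[CH:5]=[N:1][N:9](c2ccccc2)[CH2:3]1`. In it C5-C7 and N9-C3 form, and the substituted carbon C7 ends up bonded to the carbon C5 in the product `N#CC[C@H]1C=NN(c2ccccc2)C1`. This is the substituted carbon at carbon path. The other pairing is drawn as `c1ccc([N-:9][N+:1]#[CH:5])cc1.N#CC[CH:7]=[CH2:3]>>N#CC[C@@H:7]1[N:9](c2ccccc2)[N:1]=[CH:5][CH2:3]1`. In it C5-C3 and N9-C7 form, and C7 ends up bonded to the nitrogen N9 in the product `N#CC[C@H:7]1[CH2:3][CH:5]=[N:1][N:9]1c1ccccc1`. This is the substituted carbon at nitrogen path. On either path C7-C3 drops to a single bond, and N1-C5 drops from a triple to a double bond. Each product holds a ring of five atoms, made up of C3, C5, C7, N1 and N9, with the cyanomethyl group outside the ring. Both paths start from the same two molecules and differ in which end meets which.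

The forecaster reasoned that the filled orbital of the phenyl-bearing molecule would pair with the empty orbital of the alkene. It expected the larger coefficient of the filled orbital to lie on C5. It also expected the larger coefficient of the empty orbital to lie on C3, pushed to the free end by the substituent on C7. Matching large with large would then join C5 to C3 and N9 to C7. The forecaster thought that the phenyl ring and the cyanomethyl arm would pull mildly the other way, and it judged that the orbital matching would outweigh that pull. The forecaster expected that the substituted carbon at nitrogen path would have the lower barrier, and it guessed how large the gap would be.

What follows is electronic energy at ωB97M-V/def2-TZVP on geometries from B3LYP-D3(BJ)/def2-SVP in the gas phase, with each barrier counted from the separated molecules, wherever nothing else is named. The blind forecast that the substituted carbon at nitrogen path would have the lower barrier holds: the barrier in electronic energy above the separated molecules at ωB97M-V/def2-TZVP//B3LYP-D3(BJ)/def2-SVP in the gas phase on the substituted carbon at carbon path, 5.7 kcal/mol, is higher than that on the substituted carbon at nitrogen path, 4.5 kcal/mol. As to the size of the gap, the blind forecast of 2.5 kcal/mol for the gap by which the substituted carbon at nitrogen path would lie below the other, both barriers taken in electronic energy above the separated molecules at ωB97M-V/def2-TZVP//B3LYP-D3(BJ)/def2-SVP in the gas phase, came out 1.3 kcal/mol too large, which counts as a hit.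

How far have the new bonds come at the two saddle points? At each transition state the reacting atoms form a ring of five atoms. The bond orders are of Wiberg's kind, in the IAO basis, at B3LYP-D3(BJ)/def2-SVP. Take the substituted carbon at carbon path, where C5-C7 and N9-C3 are the new bonds. C5-C7 has covered 26% of the way to its product bond order at the transition state of the substituted carbon at carbon path, and N9-C3 has covered 21% of the way to its product bond order. The two forming bonds have made 24% of their change in bond order on average. On the substituted carbon at nitrogen path the new bonds are C5-C3 and N9-C7. C5-C3 has covered 27% of the way to its product bond order at the transition state of the substituted carbon at nitrogen path, and N9-C7 has covered 18% of the way to its product bond order. The two forming bonds have made 23% of their change in bond order on average.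

With both barriers in hand, the substituted carbon at nitrogen path is favoured over the substituted carbon at carbon path, of the paths computed. The barrier in electronic energy above the separated molecules at ωB97M-V/def2-TZVP//B3LYP-D3(BJ)/def2-SVP in the gas phase of the substituted carbon at nitrogen path lies 1.2 kcal/mol below that of the substituted carbon at carbon path.

What distinguishes the two transition states? On the overall progress of the new bonds, the mean share of their change in bond order that the two forming bonds have made at the transition state of the substituted carbon at carbon path, 24%, and that at the transition state of the substituted carbon at nitrogen path, 23%, are about the same. Synchronicity is the second measure, and here the synchronicity at the transition state of the substituted carbon at carbon path, 0.89, is larger than that at the transition state of the substituted carbon at nitrogen path, 0.81. As for position along the path, the transition state is early in both paths. The two products can be set side by side as well, and the reaction energy in electronic energy between the separate, relaxed molecules of the two sides at ωB97M-V/def2-TZVP//B3LYP-D3(BJ)/def2-SVP in the gas phase on the substituted carbon at carbon path, -68.1 kcal/mol, is higher than that on the substituted carbon at nitrogen path, -70.1 kcal/mol. A final pair of barriers remains, and the barrier in electronic energy above the separated molecules at B3LYP-D3(BJ)/def2-SVP in the gas phase on the substituted carbon at carbon path, 2.4 kcal/mol, is higher than that on the substituted carbon at nitrogen path, 0.8 kcal/mol.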